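Look at `C[C:2](O)([C:4]#N)[C:5](N)=[O:1]>>C/[C:2](O)=[C:5](/N)[O:1][C:4]#N`: which bonds have to be made and broken? You make C4-O1 and you break C2-C4. Steps of two public data sets, computed anew, with the same pattern of forming, breaking and order-changing bonds between the same elements make up its class. What do you have at the start? A primary amide. Its carbonyl carbon, C5, carries an amino group and the doubly bonded oxygen O1. C5 is joined to C2, a saturated carbon with four neighbours: a methyl group, a hydroxyl group, the cyano carbon C4, and C5 itself. And C4? It is joined to C2 and bears a triple bond to nitrogen, drawn the same on both sides of the arrow. Now count along the chain from C4: you pass C2, then C5, then you reach O1. So the cyano group leaves carbon C2 and ends up on the oxygen of the amide, at the far end of that chain. What happens to the bonds in between? C5-O1 drops to a single bond and C2-C5 rises to a double bond. Where do the reacting atoms stand at the saddle point? C2, C4, O1 and C5 form a ring of four atoms there. Does any hydrogen change its atom? None does: the hydroxyl group on C2 and the amino group on C5 appear on both sides, and so does the methyl group. You see no formal charge on either side, and the two molecules are isomers. What is new in the product? A carbon-carbon double bond, with the methyl and hydroxyl groups at its C2 end and the amino group and O1 at its C5 end, and an oxygen, O1, that now bears the cyano group. Barriers from the minimum at the reactant end of the path, in electronic energy, in the gas phase, on geometries optimised at B3LYP-D3(BJ)/def2-SVP. From B3LYP/def2-SVP to B3LYP-D3(BJ)/def2-SVP this step's barrier goes from 82.6 kcal/mol to 83.2 kcal/mol: by +0.6 kcal/mol. Over 241 steps of the class, computed alike, that change has a median of +0.3 kcal/mol; its middle eight tenths run from -0.4 kcal/mol to +0.7 kcal/mol: this step lies inside that span. The class's median move, +0.3 kcal/mol, is small: what counts on a next step of this class computed alike is the allowance: the barrier at B3LYP/def2-SVP with the median added came within 0.7 kcal/mol of the barrier at B3LYP-D3(BJ)/def2-SVP in eight of ten or more of these steps. For this step too the sum came within the allowance: 82.9 kcal/mol, 0.3 kcal/mol from its barrier at B3LYP-D3(BJ)/def2-SVP; taken as it is, the barrier at B3LYP/def2-SVP misses that at B3LYP-D3(BJ)/def2-SVP by 0.6 kcal/mol; this step is itself among the 241 steps counted.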